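`COC(=O)[N:6]=[N+:5]=[N-:4].CC[C:2](C)=[CH2:9]`

Let us start at the board with the groups. N6 carries the methoxycarbonyl group, N5 is the middle atom of the azide, and N4 is its bare end. On the alkene, C2 bears a methyl and an ethyl group, while C9 is a methylene end. Here is the step as drawn: `COC(=O)[N:6]=[N+:5]=[N-:4].CC[C:2](C)=[CH2:9]>>CC[C@@:2]1(C)[N:6](C(=O)OC)[N:5]=[N:4][CH2:9]1`. As drawn, from left to right, this step is a 1,3-dipolar cycloaddition of an azide to an alkene. Two bonds form, N6-C2 and N4-C9, and a ring of five atoms closes. C2-C9 drops to a single bond, and so does N6-N5.

We begin with what a forecaster reasoned from the structures. The forecaster reasoned that the group on N6 would lower the azide's lowest empty orbital. It reasoned that the two alkyl groups on C2 would make the alkene reasonably nucleophilic. The forecaster thought that both effects should speed the addition. The forecaster argued that the lost pi systems and the organisation of two molecules would work against that. It expected a further cost from the quaternary centre forming at C2. For the energy of the whole step, the reasoning ran on the bonds. The forecaster reasoned that trading two pi bonds for two sigma bonds would release energy. It reasoned that a five-membered ring would add only a mild cost. The forecaster thought that a stabilised azide and a weak azo unit in the product should hold the release back.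

Now we want a number for the climb. Here the level is ωB97M-V/def2-TZVP//B3LYP-D3(BJ)/def2-SVP in the gas phase, energies are told in electronic energy and a barrier is measured from the separated molecules, save where something else is named. The climb comes out as a 19.7 kcal/mol barrier at ωB97M-V/def2-TZVP//B3LYP-D3(BJ)/def2-SVP in the gas phase, in electronic energy, above the separated molecules. The blind forecast of 22.0 kcal/mol for the barrier in electronic energy above the separated molecules at ωB97M-V/def2-TZVP//B3LYP-D3(BJ)/def2-SVP in the gas phase was 2.3 kcal/mol too high.

We stay on this saddle point and walk through the kinds of energy, one at a time. Next comes a 20.5 kcal/mol barrier at ωB97M-V/def2-TZVP//B3LYP-D3(BJ)/def2-SVP in the gas phase, in electronic energy with zero-point energy, above the separated molecules. Then we write down a 20.1 kcal/mol barrier at ωB97M-V/def2-TZVP//B3LYP-D3(BJ)/def2-SVP in the gas phase, in enthalpy, above the separated molecules. The board then shows a 32.6 kcal/mol barrier at ωB97M-V/def2-TZVP//B3LYP-D3(BJ)/def2-SVP in the gas phase, in free energy (harmonic, 1 atm), above the separated molecules. Beside it we put a 33.6 kcal/mol barrier at ωB97M-V/def2-TZVP//B3LYP-D3(BJ)/def2-SVP in the gas phase, in free energy (low modes after Grimme, 1 atm), above the separated molecules. The standard state of a free energy is the reference concentration or pressure at which every species is counted, and for dissolved molecules it is a fixed concentration. On that footing we have a 30.7 kcal/mol barrier at ωB97M-V/def2-TZVP//B3LYP-D3(BJ)/def2-SVP in the gas phase, in free energy (harmonic, 1 M), above the separated molecules. The low-mode treatment gives a 31.7 kcal/mol barrier at ωB97M-V/def2-TZVP//B3LYP-D3(BJ)/def2-SVP in the gas phase, in free energy (low modes after Grimme, 1 M), above the separated molecules.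

Where does the count start? The two partners also form a complex, a minimum of its own at the reactant end of the path. From there the calculation finds a 23.3 kcal/mol barrier at ωB97M-V/def2-TZVP//B3LYP-D3(BJ)/def2-SVP in the gas phase, in electronic energy, above the complex of the two partners. That zero also carries a 22.4 kcal/mol barrier at ωB97M-V/def2-TZVP//B3LYP-D3(BJ)/def2-SVP in the gas phase, in enthalpy, above the complex of the two partners. We add a 25.3 kcal/mol barrier at ωB97M-V/def2-TZVP//B3LYP-D3(BJ)/def2-SVP in the gas phase, in free energy (harmonic, 1 M), above the complex of the two partners.

Where does the step lead? The step shows a reaction energy of -23.8 kcal/mol at B3LYP-D3(BJ)/def2-SVP in the gas phase, in electronic energy, between the minima at the two ends of the path. The calculation reports a reaction energy of -28.2 kcal/mol at ωB97M-V/def2-TZVP//B3LYP-D3(BJ)/def2-SVP in the gas phase, in electronic energy, between the minima at the two ends of the path. The two sides show a reaction energy of -32.9 kcal/mol at ωB97M-V/def2-TZVP//B3LYP-D3(BJ)/def2-SVP in the gas phase, in electronic energy, between the separate, relaxed molecules of the two sides. The blind forecast of -26.0 kcal/mol for the reaction energy in electronic energy between the separate, relaxed molecules of the two sides at ωB97M-V/def2-TZVP//B3LYP-D3(BJ)/def2-SVP in the gas phase was 6.9 kcal/mol too high.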